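Before trusting any number, start with what the drawings show. `Br[c:4]1[cH:8][cH:3]o[cH:6]1` is a furan with a bromine atom on C4. C4 is bonded directly to C6, the ring carbon beside the oxygen, and it reaches the other such carbon, C3, only through C8. `COC(=O)[C:9](Cl)=[CH2:5]` carries both the chlorine atom and the ester group on C9, while C5 is a bare methylene end.

What has to be settled first is which atoms pair up. Two new carbon-carbon bonds must form, and there are two ways to join these ends. On the para paths, C3-C9 and C6-C5 form, as in `Br[c:4]1[cH:8][cH:3]o[cH:6]1.COC(=O)[C:9](Cl)=[CH2:5]>>COC(=O)[C@@:9]1(Cl)[C@H:3]2O[C@H:6]([C:4](Br)=[CH:8]2)[CH2:5]1`. On the meta paths, C3-C5 and C6-C9 form, as in `Br[c:4]1[cH:8][cH:3]o[cH:6]1.COC(=O)[C:9](Cl)=[CH2:5]>>COC(=O)[C@:9]1(Cl)[C@@H:6]2O[C@@H:3]([CH:8]=[C:4]2Br)[CH2:5]1`. On all of them C9-C5 drops to a single bond and C8-C4 rises to a double bond. Each pairing goes by two names, exo and endo, and at each of the four transition states the reacting atoms form a ring of six atoms.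

What might one expect from the structures alone? The forecaster reasoned that the lone pairs of the bromine atom would push electron density toward C6. It expected C5 to be the most electrophilic end of the alkene, with the ester group and the chlorine atom pulling density from it. The forecaster reasoned that C6 and C5 should therefore make the strongest pairing. It argued that the meta paths would force C9 against C6 beside the bromine atom, on top of a weaker electronic match. The forecaster judged that both para paths should lie below both meta paths. It thought that the ester carbonyl of an endo arrangement would interact with the developing diene orbitals and would bring a slight stabilisation. The forecaster expected endo para lowest, then exo para, then endo meta, with exo meta highest.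

Unless something else is named, an energy here is an electronic energy at ωB97M-V/def2-TZVP on geometries from B3LYP-D3(BJ)/def2-SVP in the gas phase, and a barrier is counted from the separated molecules. The blind forecast that the barriers would rise in the order the endo para path, the exo para path, the endo meta path and the exo meta path holds as far as the calculation tells them apart: in rising order of the barrier in electronic energy above the separated molecules at ωB97M-V/def2-TZVP//B3LYP-D3(BJ)/def2-SVP in the gas phase: the endo para path, 17.0 kcal/mol, and the exo para path, 17.6 kcal/mol, and the endo meta path, 17.7 kcal/mol, about the same; the exo meta path, 19.1 kcal/mol.

Can the two para barriers be told apart at all? The barrier in electronic energy above the separated molecules at ωB97M-V/def2-TZVP//B3LYP-D3(BJ)/def2-SVP in the gas phase of the exo para path and that of the endo para path lie 0.6 kcal/mol apart, which counts as about the same. The endo para path and the exo para path lie too close to name a winner. And the exo meta path, set against the endo para path? The barrier in electronic energy above the separated molecules at ωB97M-V/def2-TZVP//B3LYP-D3(BJ)/def2-SVP in the gas phase of the endo para path lies 2.1 kcal/mol below that of the exo meta path.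

What, then, can be said of the transition states themselves? A claim about bond progress needs a yardstick: the bond orders are of Wiberg's kind, in the IAO basis and the charges are IAO charges, at B3LYP-D3(BJ)/def2-SVP. The transition state is central in all four paths. How far have the new bonds come? On the para side, on average the two forming bonds stand at 42% of their change in bond order at the transition state of the exo para path, and on average the two forming bonds stand at 42% of their change in bond order at the transition state of the endo para path. On the meta side, on average the two forming bonds stand at 43% of their change in bond order at the transition state of the endo meta path, and on average the two forming bonds stand at 43% of their change in bond order at the transition state of the exo meta path.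

An average can hide a difference between the two bonds, so each path needs checking on its own. At the transition state of the exo para path, C3-C9 is less advanced than C6-C5, and at the transition state of the endo para path, C6-C5 is further along than C3-C9. At the transition state of the exo meta path, C3-C5 is further along than C6-C9, and at the transition state of the endo meta path, C6-C9 is less advanced than C3-C5. How even is the making of the two bonds on each path? In rising order of the synchronicity at the transition state: the exo para path, 0.57, and the endo para path, 0.61, and the exo meta path, 0.61, about the same; the endo meta path, 0.67.

What do the two alkene carbons carry at this point? The calculation places a charge of -0.25 e on C5 at the transition state of the exo para path beside a charge of -0.12 e on C9. The meta counterpart shows a charge of -0.26 e on C5 at the transition state of the exo meta path beside a charge of -0.11 e on C9.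

Do the products tell the paths apart? In the calculation, in rising order of the reaction energy in electronic energy between the separate, relaxed molecules of the two sides at ωB97M-V/def2-TZVP//B3LYP-D3(BJ)/def2-SVP in the gas phase: the endo para path, -17.3 kcal/mol, and the exo para path, -17.2 kcal/mol, and the endo meta path, -17.0 kcal/mol, and the exo meta path, -16.3 kcal/mol, about the same.

One check remains: what does the method that made the geometries give for the same barriers? For the para pair it gives a 12.0 kcal/mol barrier in electronic energy above the separated molecules at B3LYP-D3(BJ)/def2-SVP in the gas phase on the exo para path and a 12.1 kcal/mol barrier in electronic energy above the separated molecules at B3LYP-D3(BJ)/def2-SVP in the gas phase on the endo para path. For the meta pair it gives a 13.1 kcal/mol barrier in electronic energy above the separated molecules at B3LYP-D3(BJ)/def2-SVP in the gas phase on the endo meta path and a 13.9 kcal/mol barrier in electronic energy above the separated molecules at B3LYP-D3(BJ)/def2-SVP in the gas phase on the exo meta path.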